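What is the barrier of the step below in two calculations on one set of geometries, where does it stand among the steps of its class, and what allowance belongs to a next step of that class?

On the left of `COC[c:2]1nc[cH:8][n:1][n:9]1.Fc1ccc([C:6]#[CH:7])cc1>>COC[c:2]1nc[cH:8][cH:7][c:6]1-c1ccc(F)cc1.[N:1]#[N:9]`, a methoxymethyl group sits on C2 of the triazine ring and C8 bears a hydrogen; in the alkyne, C6 carries a para-fluorophenyl group and the terminal carbon C7 bears a hydrogen. As drawn, from left to right, this step is a Diels-Alder reaction of a triazine or pyridazine with an alkyne in which dinitrogen leaves in the same kinetic step. From the saddle point the path followed at this level leads down to the aromatic ring and dinitrogen and passes the bicyclic adduct's geometry without stopping at a minimum.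

The triazine `COC[c:2]1nc[cH:8][n:1][n:9]1` is a six-membered ring in which N1 and N9 are neighbours and stand between C2 and C8; on the other side of the ring, C2 is bonded to the third ring nitrogen, which is bonded to a carbon bearing hydrogen, and that carbon is bonded to C8. In the alkyne `Fc1ccc([C:6]#[CH:7])cc1`, C6 and C7 are joined by the triple bond. C2-C6 forms and C8-C7 forms, and these two new bonds tie the alkyne carbons to the triazine carbons. C2-N9 breaks and N1-C8 breaks, and N1 and N9 leave as dinitrogen `N#N`. New in `COC[c:2]1nc[cH:8][cH:7][c:6]1-c1ccc(F)cc1` is a six-membered pyridine ring with one nitrogen, in which C2 now bears its methoxymethyl group beside C6 with its aryl group, and C7 and C8 each bear a hydrogen.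

Both barriers are electronic energies in the gas phase, counted from the separated molecules, on geometries from B3LYP-D3(BJ)/def2-SVP. This step's barrier reads 16.7 kcal/mol at B3LYP-D3(BJ)/def2-SVP and 21.0 kcal/mol at B3LYP-D3(BJ)/def2-TZVP, a move by +4.3 kcal/mol. The 296 steps of its class computed alike show +3.5 kcal/mol in the median for that change, eight of ten between +2.7 kcal/mol and +5.0 kcal/mol: this step lies inside that span. The class's median added to the barrier at B3LYP-D3(BJ)/def2-SVP estimates the barrier at B3LYP-D3(BJ)/def2-TZVP for a next step computed alike, 1.5 kcal/mol being the allowance: in eight of ten cases or more a counted step stayed within the allowance. This step's own barriers, 16.7 kcal/mol at B3LYP-D3(BJ)/def2-SVP and 21.0 kcal/mol at B3LYP-D3(BJ)/def2-TZVP, differ by 4.3 kcal/mol; the sum with the median, 20.2 kcal/mol, is 0.8 kcal/mol off, within the allowance. This step is itself among the 296 steps counted.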